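Question: how does the computed barrier of the fragmentation of `[H]/[N:8]=[C:5](\C)[NH:6][NH:4][CH:1](C)C` into `CC(C)=N` and `[H]/N=C(\C)N` depend on the level at which the energy is evaluated?

The bonds change within a ring of six reacting atoms at the saddle point: C1, H1, N8, C5, N6 and N4. The labelled reaction is `[H]/[N:8]=[C:5](\C)[NH:6][NH:4][CH:1](C)C>>C[C:1](C)=[NH:4].[H]/[N:6]=[C:5](\C)[NH2:8]`. In the reactant, C1 carries two methyl groups and the hydrogen H1, and it is bonded to N4. N4 is bonded to N6, N6 to C5, and C5 bears a methyl group and a double bond to N8. Going round the ring, N8-H1 forms while H1-C1 breaks, so the hydrogen passes from carbon to the imine nitrogen. N6-N4 breaks, and this cuts the molecule into two fragments. On the side of the leaving fragment, C1-N4 rises to a double bond. In the amidine part, C5-N6 rises to a double bond and C5-N8 drops to a single bond, so the double bond changes sides at C5. One bond forms, two bonds break, and three bonds change their order.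

The saddle point and the minima on both sides of it were optimised at one level, and every other level enters as a single point on those geometries. For the energies, the level is B3LYP-D3(BJ)/def2-SVP in the gas phase and the energies are given in electronic energy, unless something else is named; a barrier is counted from the minimum at the reactant end of the path.

Three things are open. What does the dispersion term do to the barrier? What does each of the two other levels do to it? How high is the barrier at each level?

On the dispersion term: at B3LYP-D3(BJ)/def2-SVP, in electronic energy, the D3(BJ) dispersion term moves the barrier, counted from the minimum at the reactant end of the path, by 0.8 kcal/mol, which counts as about the same. Next in the order of levels, going from B3LYP-D3(BJ)/def2-SVP to M06-2X/def2-TZVP//B3LYP-D3(BJ)/def2-SVP, in electronic energy in the gas phase, raises the barrier, counted from the minimum at the reactant end of the path, by 7.6 kcal/mol. For the remaining level, going from B3LYP-D3(BJ)/def2-SVP to ωB97M-V/def2-TZVP//B3LYP-D3(BJ)/def2-SVP, in electronic energy in the gas phase, raises the barrier, counted from the minimum at the reactant end of the path, by 6.5 kcal/mol.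

Now the barriers themselves, in the same order. The geometry's own level yields a barrier of 46.8 kcal/mol in electronic energy above the minimum at the reactant end of the path at B3LYP-D3(BJ)/def2-SVP in the gas phase. With the dispersion term left out, the calculation finds a barrier of 47.6 kcal/mol in electronic energy above the minimum at the reactant end of the path at B3LYP/def2-SVP//B3LYP-D3(BJ)/def2-SVP in the gas phase. The third value is a barrier of 54.5 kcal/mol in electronic energy above the minimum at the reactant end of the path at M06-2X/def2-TZVP//B3LYP-D3(BJ)/def2-SVP in the gas phase. The fourth is a barrier of 53.3 kcal/mol in electronic energy above the minimum at the reactant end of the path at ωB97M-V/def2-TZVP//B3LYP-D3(BJ)/def2-SVP in the gas phase.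

What is the energy of the step between its two end minima? The geometry's own level has a reaction energy of -11.7 kcal/mol in electronic energy between the minima at the two ends of the path at B3LYP-D3(BJ)/def2-SVP in the gas phase. Next stands a reaction energy of -11.5 kcal/mol in electronic energy between the minima at the two ends of the path at B3LYP/def2-SVP//B3LYP-D3(BJ)/def2-SVP in the gas phase. Then comes a reaction energy of -12.4 kcal/mol in electronic energy between the minima at the two ends of the path at M06-2X/def2-TZVP//B3LYP-D3(BJ)/def2-SVP in the gas phase. The series closes with a reaction energy of -12.9 kcal/mol in electronic energy between the minima at the two ends of the path at ωB97M-V/def2-TZVP//B3LYP-D3(BJ)/def2-SVP in the gas phase.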